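`O=C(NC[CH3:3])[CH:1]=[C:7]=O>>O=C1NC[CH2:3][C:7](=O)[CH2:1]1` is the first reaction and `C[CH:8]1CC(N)(N)[C:6]1=O.[H][H]>>C[CH2:8]CC(N)(N)[CH:6]=O` is the second reaction. Do their two barriers keep their order and their distance from each other on the way from electronic energy to free energy?

Take the first reaction and read its starting material along the chain. It is a single open-chain molecule, `[CH3:3]CNC(=O)[CH:1]=[C:7]=O`. In the middle sits a secondary amide: a carbonyl group joined to a nitrogen that carries one hydrogen and an ethyl group. The end carbon of that ethyl group is C3, a methyl carbon, and H3 is one of its three hydrogens. On the other side of the amide carbonyl hangs a ketene unit. C1 is the ketene carbon next to the amide carbonyl and carries one hydrogen. C7 is the ketene carbon that holds the oxygen, and it is doubly bonded to both of its neighbours. Counted along the chain, C3 and C7 are separated by the methylene carbon, the nitrogen, the amide carbonyl carbon and C1.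

What happens to these atoms? C3-H3 breaks. C3-C7 forms, and C1-H3 forms. C1-C7, drawn as a double bond in the starting material, drops to a single bond. The new carbon-carbon bond closes a six-membered ring, `O=[C:7]1[CH2:3]CNC(=O)[CH2:1]1`. The amide is now part of that ring, a lactam. C7 has become a ketone carbonyl carbon with C3 on one side and C1 on the other. C1 is now a methylene between the two carbonyl groups, and C3 is a methylene too. Nothing has left and nothing has come in: the product is an isomer of the starting material.

Now the second reaction. Two molecules go in, `C[CH:8]1CC(N)(N)[C:6]1=O` and `[H][H]`. The former is a cyclobutanone, a four-membered ring of carbons. C6 is its carbonyl carbon. On one side of C6 stands C8, a ring carbon with one hydrogen and a methyl group. On the other side of C6 stands a ring carbon with two amino groups, and a methylene completes the ring between that carbon and C8. The other molecule is dihydrogen, Ha joined to Hb.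

Here Ha-Hb breaks and C8-C6 breaks. C6-Ha forms and C8-Hb forms. The ring is opened, and the product is the chain `C[CH2:8]CC(N)(N)[CH:6]=O`. C6 ends as an aldehyde carbon, still attached to the carbon with the two amino groups. C8 ends as a methylene in a propyl chain, between the methyl group and the old ring methylene.

What do the drawings share? In each, a carbonyl carbon is among the reacting atoms, nitrogen is in the molecule but keeps all its bonds, and the reacting atoms form a ring of four atoms at the transition state. In each, two bonds form, and a carbon-hydrogen bond is among them. They also part ways. The first reaction makes a carbon-carbon bond and closes a ring; the second reaction breaks a carbon-carbon bond and opens a ring. The first reaction takes its hydrogen from a methyl group of the same molecule; the second reaction takes both hydrogens from dihydrogen. The first reaction uses up a ketene and leaves a ketone; the second reaction uses up a ketone and leaves an aldehyde. One bond breaks in the first reaction, two in the second reaction. On the count of molecules and on hydrogen, the second reaction starts from two molecules, the first reaction from one; in both a hydrogen is among the atoms whose bonds form or break.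

How high is each barrier, and in which kind of energy? The level is ωB97M-V/def2-TZVP on geometries from B3LYP-D3(BJ)/def2-SVP in the gas phase throughout; the first reaction's barriers are counted from the minimum at the reactant end of the path, the second's from the separated molecules. Temperature 298.15 K; zero-point and thermal terms from the frequencies at B3LYP-D3(BJ)/def2-SVP. The first reaction's barrier in kcal/mol: electronic energy 66.4; with zero-point energy 63.9; enthalpy 62.9; free energy (harmonic, 1 atm) 65.6; free energy (low modes after Grimme, 1 M) 65.1. The barrier of the second reaction, kind by kind, in kcal/mol: 65.2 (electronic energy), 67.6 (with zero-point energy), 65.8 (enthalpy), 74.7 (free energy, harmonic, 1 atm), 72.7 (free energy, low modes after Grimme, 1 M).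

What does zero-point energy do to each barrier? In the calculation, adding zero-point energy moves the first reaction's barrier by -2.5 kcal/mol and the second reaction's by +2.4 kcal/mol: the first reaction's step is the lower by 4.9 kcal/mol. Which step along the five kinds of energy is the largest for each reaction? Going from one kind to the next, the largest single step in size is the same in both reactions, the entropy term: +2.7 kcal/mol in the first, +8.9 kcal/mol in the second. For that term taken by itself, from enthalpy to free energy (harmonic, 1 atm) the second reaction's barrier shifts by +8.9 kcal/mol and the first reaction's by +2.7 kcal/mol; 6.2 kcal/mol lies between the two steps, and the higher one is the second reaction's. At 298.15 K a move of the standard state from 1 atm to 1 M takes 1.9 kcal/mol (RT ln 24.46) off a free-energy barrier where two molecules become one saddle point, as in the second reaction; where one species goes in, as in the first reaction, it changes nothing. Back to the question asked at the start: the first reaction's barrier is the higher by 1.2 kcal/mol in electronic energy and the lower by 7.6 kcal/mol in free energy (low modes after Grimme, 1 M): the two have changed places. Set among other computed pairs, the step from enthalpy to free energy is the higher for the reaction from two molecules, as in 100 of 100 pairs of this kind. Two molecules that move and turn freely become one structure at the saddle point; motions of whole molecules become vibrations, entropy is lost, and at 298.15 K that loss raises the free-energy barrier.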